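`[cH:6]1[cH:8][n:7][n:3][cH:1][n:9]1.[CH2:11]=[CH2:5]>>[CH:6]1=[N:9][C@@H:1]2[N:3]=[N:7][C@H:8]1[CH2:11][CH2:5]2`

`[cH:6]1[cH:8][n:7][n:3][cH:1][n:9]1.C=CC[CH:5]=[CH2:11]>>C=CC[C@@H:5]1[C@H:1]2[N:3]=[N:7][C@H:8]([CH:6]=[N:9]2)[CH2:11]1`

The two reactions drawn here belong to one class: read from left to right, each is a Diels-Alder reaction of an azine with an alkene or allene.

In the hydrogen member and the allyl member alike, one partner is a six-membered ring of three carbon atoms, C1, C6 and C8, and three nitrogen atoms, N3, N7 and N9. N3 and N7 are neighbours, and N9 stands between C1 and C6, so C1 and C8 lie across the ring from each other. The other partner in both reactions supplies a carbon-carbon double bond, C11-C5. Two bonds form, C8-C11 and C1-C5, and no bond breaks as drawn. C11-C5, C8-N7, N3-C1, C6-C8 and C1-N9 each drop to a single bond, while N7-N3 and C6-N9 each rise to a double bond. The one group that is changed sits on C5: a hydrogen atom in the hydrogen member, where the alkene is ethene, and an allyl group in the allyl member. C5 gains a bond, so the group stands on a reacting atom. Each product is bicyclic, with C1 and C8 as bridgeheads joined by three bridges of two atoms each: N3 and N7, N9 and C6, C5 and C11. In the product of the allyl member the allyl group remains on C5, its own double bond untouched.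

Both kinds of energy rest on the geometries computed at B3LYP-D3(BJ)/def2-SVP, and the harmonic frequencies are computed there too; the barriers are given at B3LYP-D3(BJ)/def2-SVP, in the gas phase, all of them; gaps of 1.0 kcal/mol or less are left uncalled; for either member a barrier is the height above the separated molecules; a free energy here means 298.15 K and an ideal gas at 1 atm for every molecule; at the saddle point the two molecules move as one: of two molecules' translation and rotation only one molecule's is left, and the free energy counts that loss where the electronic energy does not. For the hydrogen member the barrier in electronic energy is 14.9 kcal/mol, for the allyl member it is 15.7 kcal/mol: 0.8 kcal/mol apart, and so too close to call. The barriers in free energy are 28.8 kcal/mol for the hydrogen member and 30.3 kcal/mol for the allyl member: the two lie 1.5 kcal/mol apart, and the hydrogen member has the lower barrier. The barriers move by +13.9 kcal/mol for the hydrogen member and by +14.6 kcal/mol for the allyl member between electronic energy and free energy; the gap between the two, counted as the allyl member's barrier less the hydrogen member's, changes from +0.8 kcal/mol to +1.5 kcal/mol, by 0.7 kcal/mol. Taking the counted pairs of the class together, 319 pairs of 277 reactions, a single barrier moves by a median of 15.9 kcal/mol, the gap of a pair by a median of 0.6 kcal/mol, signs left aside; eight of ten gaps stay within 1.1 kcal/mol; of the 193 pairs whose gap is called in electronic energy, the order in free energy is the same in 157, the reverse in none and too close to call in 36; this pair is one of those counted. Where a further pair of the class comes in, the gap in free energy is estimated as the gap in electronic energy, plus or minus 1.1 kcal/mol in eight cases of ten; the barriers themselves move at least twice as far: 15.9 kcal/mol in the median against 0.6 kcal/mol; these numbers are on the change of the kind of energy alone, not on how true the harmonic treatment is. The gap of this pair moves by 0.7 kcal/mol, which lies within the 1.1 kcal/mol that covers eight cases of ten; the order of the two is too close to call in electronic energy and called in free energy, with the hydrogen member the lower.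

How often such an estimate holds was counted on some computed cases of the class; for further cases it may hold less often.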